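The groups next to the reacting atoms can be read from the drawing of `CS(=O)(=O)[N:1]=[N+:9]=[N-:8].N#CCOC(=O)[CH:3]=[CH2:7]>>CS(=O)(=O)[N:1]1[N:9]=[N:8][CH2:7][C@@H:3]1C(=O)OCC#N`. In the azide `CS(=O)(=O)[N:1]=[N+:9]=[N-:8]`, N1 carries the methylsulfonyl group and starts a chain of three nitrogens that runs through N9 to the terminal N8. As drawn, N9 bears a positive and N8 a negative formal charge. In the alkene `[CH2:7]=[CH:3]C(=O)OCC#N`, C3 carries the ester group, whose alcohol part ends in a cyano group, and C7 is a bare methylene end. Two bonds form, N1-C3 and N8-C7, and the drawn product `CS(=O)(=O)[N:1]1[N:9]=[N:8][CH2:7][C@@H:3]1C(=O)OCC#N` holds a five-membered ring of N1, N9, N8, C7 and C3, with no formal charges left on it. N1-N9 drops to a single bond, and C3-C7 drops to a single bond. The methylsulfonyl group stays on N1 and the ester group stays on C3, so these two groups end up on neighbouring ring atoms.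

The step drawn here, read from left to right, is a 1,3-dipolar cycloaddition of an azide to an alkene.

The saddle point of this step and the minima on both sides were optimised at B3LYP-D3(BJ)/def2-SVP in the gas phase. At that saddle point the reacting atoms form a ring of five atoms, and the carbonyl group on C3 is s-cis: its oxygen lies on the same side of its bond to C3 as the double bond C3-C7. Every other level in this account is a single point on those geometries. What does each of these other levels do to the barrier? How high is the barrier at each level, and what becomes of the reaction energy?

For this step, unless something else is named, barriers are counted from the separated molecules and given in electronic energy, in the gas phase, at B3LYP-D3(BJ)/def2-SVP. First comes a single point with the basis set of the optimisation: in electronic energy in the gas phase, the change from B3LYP-D3(BJ)/def2-SVP to B3LYP/def2-SVP//B3LYP-D3(BJ)/def2-SVP raises the barrier, counted from the separated molecules, by 9.8 kcal/mol. The second single point brings another functional and another basis set, and in electronic energy in the gas phase, the change from B3LYP-D3(BJ)/def2-SVP to M06-2X/6-311+G(d,p)//B3LYP-D3(BJ)/def2-SVP raises the barrier, counted from the separated molecules, by 5.7 kcal/mol. The third brings a further basis set, and in electronic energy in the gas phase, the change from B3LYP-D3(BJ)/def2-SVP to M06-2X/def2-TZVP//B3LYP-D3(BJ)/def2-SVP raises the barrier, counted from the separated molecules, by 10.7 kcal/mol.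

As for the height of the barrier itself, with the saddle point and the minima on both sides kept as optimised at B3LYP-D3(BJ)/def2-SVP, the barrier in electronic energy above the separated molecules in the gas phase comes to 8.4 kcal/mol at B3LYP-D3(BJ)/def2-SVP, 18.2 kcal/mol at B3LYP/def2-SVP, 14.1 kcal/mol at M06-2X/6-311+G(d,p) and 19.1 kcal/mol at M06-2X/def2-TZVP.

Now the two ends of the path, the separated reactants and the separated product. The optimisation level assigns the step a reaction energy of -26.6 kcal/mol between the separate, relaxed molecules of the two sides, in electronic energy at B3LYP-D3(BJ)/def2-SVP in the gas phase. Next stands a reaction energy of -18.1 kcal/mol between the separate, relaxed molecules of the two sides, in electronic energy at B3LYP/def2-SVP//B3LYP-D3(BJ)/def2-SVP in the gas phase. The remaining two single points come to a reaction energy of -29.9 kcal/mol between the separate, relaxed molecules of the two sides, in electronic energy at M06-2X/6-311+G(d,p)//B3LYP-D3(BJ)/def2-SVP in the gas phase and to a reaction energy of -24.8 kcal/mol between the separate, relaxed molecules of the two sides, in electronic energy at M06-2X/def2-TZVP//B3LYP-D3(BJ)/def2-SVP in the gas phase.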